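`C[C:3]#[N+:1][S-:9].CO[C:8]1=[CH:2]CCCC1=O>>CO[C@@:8]12C(=O)CCC[C@@H:2]1[C:3](C)=[N:1][S:9]2`

`C[C:3]#[N+:1][S-:9].C[C:8]1=[CH:2]CCCC1=O>>C[C:3]1=[N:1][S:9][C@:8]2(C)C(=O)CCC[C@H:2]12`

The two reactions drawn here belong to one class: read from left to right, each is a 1,3-dipolar cycloaddition of a nitrile sulfide to an alkene.

One group separates the two structures: C8 carries a methoxy group in the methoxy member and a methyl group in the methyl member. The rest of the drawing is the same. One molecule in each reaction is the nitrile sulfide, a chain of C3, N1 and S9, with a methyl group on C3, a positive charge on N1 and a negative charge on S9. The other is a six-membered ring ketone with a double bond in the ring, C2-C8. C8 is the alkene carbon joined to the ketone carbon, and C2 is the alkene carbon that bears a hydrogen. In both members two bonds form, C3-C2 and S9-C8, and none is drawn as breaking. C2-C8 drops to a single bond, and C3-N1 goes from a triple to a double bond. The changed group thus stands directly on an atom that gains a bond. Each product keeps the six-membered ring and the ketone, and has a new five-membered ring of C2, C3, N1, S9 and C8, fused to the old ring along C2-C8.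

The geometries come from B3LYP-D3(BJ)/def2-SVP for both levels; the zero of both barriers is the separated molecules; the numbers compared are electronic energies in the gas phase; no lower barrier is named where the two lie within 1.0 kcal/mol. At M06-2X/def2-TZVP the barrier is 7.8 kcal/mol for the methoxy member and 10.6 kcal/mol for the methyl member, a gap of 2.8 kcal/mol with the methoxy member as the lower. At ωB97M-V/def2-TZVP one finds a barrier of 6.6 kcal/mol for the methoxy member and of 9.1 kcal/mol for the methyl member; the gap is 2.5 kcal/mol, and the lower barrier is the methoxy member's. From M06-2X/def2-TZVP to ωB97M-V/def2-TZVP the methoxy member's barrier moves by -1.2 kcal/mol and the methyl member's by -1.5 kcal/mol: the gap (the methyl member's barrier less the methoxy member's) goes from +2.8 kcal/mol to +2.5 kcal/mol and so moves by 0.3 kcal/mol. Taking the counted pairs of the class together, 1,039 pairs of 586 reactions, by size, the median move is 1.3 kcal/mol for a barrier and 0.3 kcal/mol for a gap, and eight gaps of ten move by 0.5 kcal/mol or less; of the 696 pairs whose gap is called at M06-2X/def2-TZVP, the order is kept at ωB97M-V/def2-TZVP by 641, turned round by none and too close to call for 55; this pair is one of those counted. With a further pair of the class in view, what the gap is at M06-2X/def2-TZVP serves as the estimate at ωB97M-V/def2-TZVP, and 0.5 kcal/mol is what eight of ten keep within; a barrier by itself moves by 1.3 kcal/mol in the median, at least twice as far as a gap (0.3 kcal/mol); these numbers are on the change of level alone, not on how true either level is. This pair's own move of the gap, 0.3 kcal/mol, lies within the 0.5 kcal/mol of eight in ten; and the order stands: the lower barrier is the methoxy member's at M06-2X/def2-TZVP and at ωB97M-V/def2-TZVP.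

How often such an estimate holds was counted on some computed cases of the class; for further cases it may hold less often.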